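`C[C:9](C)=[O+:4][O-:5]`

Two methyl groups sit on C9, the reacting carbon of `C[C:9](C)=[O+:4][O-:5]`, and the drawn product is `C[C:9]1(C)[O:4][O:5]1`. As drawn, from left to right, this step is a closure of a carbonyl oxide to a dioxirane. On the left, C9 is doubly bonded to O4, which bears a formal positive charge, and O4 is singly bonded to O5, the terminal oxygen, which bears a formal negative charge. The molecule is an open chain and neutral overall, with its two opposite formal charges on neighbouring oxygens. On the right stands a three-membered ring of one carbon and two oxygens, with no formal charge on any atom. The new bond is C9-O5, which joins the terminal oxygen to the carbon. C9-O4 drops to a single bond. The drawing shows no bond that breaks. C9 has three neighbours on the left and four on the right, all joined to it by single bonds in the product. The geometries come from B3LYP-D3(BJ)/def2-SVP and stay the same at both levels; reaction energies are differences between the reactant and the product, each at its lowest located minimum; electronic energies in the gas phase are used throughout. For this step the calculation gives a reaction energy of -18.7 kcal/mol at B3LYP-D3(BJ)/def2-SVP and of -17.0 kcal/mol at B3LYP-D3(BJ)/def2-TZVP; the shift is +1.7 kcal/mol. Among the 32 steps counted for this class, the shift has its median at +2.0 kcal/mol; +1.1 kcal/mol to +2.6 kcal/mol holds eight of ten; among those counted, this step lies inside that span. Given a further step of the class, the class's rule gives that step's reaction energy at B3LYP-D3(BJ)/def2-TZVP as the one at B3LYP-D3(BJ)/def2-SVP plus 2.0 kcal/mol, usually to within 0.9 kcal/mol, that span's farthest reach from its median; the margin is on the shift between the two levels alone, not on how accurate either level is. This step by the rule: -18.7 kcal/mol plus 2.0 kcal/mol comes to -16.7 kcal/mol; the calculation at B3LYP-D3(BJ)/def2-TZVP has -17.0 kcal/mol; the two values lie 0.3 kcal/mol apart, inside the margin; without the median shift the two values lie 1.7 kcal/mol apart.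

How often such an estimate holds was counted on some computed cases of the class; for further cases it may hold less often.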